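In `N#C[C:11]1=[C:2](C#N)[C@:4]2(c3ccc(F)cc3)[CH:3]=[CH:9][C@H:1]1[CH2:10][CH2:5]2>>N#C[c:11]1[c:2](C#N)[c:4](-c2ccc(F)cc2)[cH:3][cH:9][cH:1]1.[CH2:10]=[CH2:5]` the bonds to be broken are C4-C5 and C1-C10, and no bond has to be made between atoms that start unbonded. As drawn, from left to right, this step is a retro-Diels-Alder loss of an alkene from a bicyclooctadiene to an arene.

The reactant `N#C[C:11]1=[C:2](C#N)[C@:4]2(c3ccc(F)cc3)[CH:3]=[CH:9][C@H:1]1[CH2:10][CH2:5]2` holds two bridgehead carbons, C1 and C4, linked by three bridges of two carbons each. C1 bears a hydrogen, and C4 bears a para-fluorophenyl group. In one bridge, C11 and C2 are joined by a double bond and each carries a cyano group; C2 is attached to C4, and C11 to C1. In another bridge, C3 and C9 are joined by a double bond and each bears a hydrogen; C3 is attached to C4, and C9 to C1. The remaining bridge is saturated: C10 is a methylene carbon attached to C1, C5 is a methylene carbon attached to C4, and a single bond links the two.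

C4-C5 and C1-C10 are the bonds that hold this saturated bridge to the bridgeheads. Once they are gone, C10-C5 rises to a double bond, and the two methylene carbons leave as ethene, `C=C`. C4-C2, C4-C3, C11-C1 and C1-C9 gain double-bond character, and C2-C11 and C9-C3, drawn double in the reactant, become bonds of a ring. New in `N#C[c:11]1[cH:1][cH:9][cH:3][c:4](-c2ccc(F)cc2)[c:2]1C#N` is that benzene ring, made up of C1, C9, C3, C4, C2 and C11, with the fluorophenyl group on C4 now attached to a ring of its own kind.

Barriers from the reactant at its lowest located minimum, in electronic energy, in the gas phase, on geometries optimised at B3LYP-D3(BJ)/def2-SVP. This step's barrier reads 28.2 kcal/mol at B3LYP-D3(BJ)/def2-SVP and 25.7 kcal/mol at B3LYP-D3(BJ)/def2-TZVP, a move by -2.5 kcal/mol. Over 78 steps of the class, computed alike, that change has a median of -2.5 kcal/mol; its middle eight tenths run from -2.8 kcal/mol to -2.1 kcal/mol: this step lies inside that span. In eight of ten or more of these steps the class's median, added to the barrier at B3LYP-D3(BJ)/def2-SVP, gave the barrier at B3LYP-D3(BJ)/def2-TZVP to within 0.4 kcal/mol: on a next step of the class computed alike allow for that much. Tried on this step: 25.7 kcal/mol expected, 25.7 kcal/mol found at B3LYP-D3(BJ)/def2-TZVP: off by 0.0 kcal/mol, inside the allowance. With the geometries unchanged, a better level, ωB97M-V/def2-TZVP, gives this step a barrier of 35.0 kcal/mol.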